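`CC[N+:8](=[CH2:1])[O-:4].Fc1ccccc1[C:7]#[CH:6]>>CC[N:8]1[CH2:1][C:7](c2ccccc2F)=[CH:6][O:4]1`

`CC[N+:8](=[CH2:1])[O-:4].FC(F)[C:7]#[CH:6]>>CC[N:8]1[CH2:1][C:7](C(F)F)=[CH:6][O:4]1`

One class holds both reactions shown: taken from left to right as drawn, either one is a 1,3-dipolar cycloaddition of a nitrone to an alkyne.

Both reactions start from the same nitrone: C1 is a methylene end double-bonded to N8, N8 carries the ethyl group and a positive charge, and O4 is single-bonded to N8 and carries a negative charge. On the left-hand side of each member, this nitrone stands beside an alkyne with a triple bond between C7 and C6, and C6 bears a hydrogen. On the right-hand side of each member stands one uncharged molecule with a ring of five atoms: N8, C1, C7, C6 and O4. Two bonds form, C1-C7 and O4-C6, in both members. C1-N8 drops to a single bond, and C7-C6 drops from a triple to a double bond.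

The one changed group sits on C7. It is a 2-fluorophenyl ring in the 2-fluorophenyl member and a difluoromethyl group in the difluoromethyl member. On each side of each reaction, this group is bonded directly to C7, an atom whose bonds change. The ring fluorine stands on the carbon next to the one bonded to C7, whereas both fluorines of the difluoromethyl group stand on the carbon bonded to C7.

Only the level changes; the reaction energies stay electronic and in the gas phase; the four numbers rest on the structures optimised at B3LYP-D3(BJ)/def2-SVP; for both members the reaction energy is taken between the separate, relaxed molecules of the two sides, right-hand side less left-hand side; reaction energies are ranked with their signs, the more negative being the lower, and not ranked at 1.0 kcal/mol or less apart.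

The 2-fluorophenyl member's reaction energy at B3LYP-D3(BJ)/def2-SVP amounts to -52.7 kcal/mol, the difluoromethyl member's to -56.0 kcal/mol, so that the difluoromethyl member lies 3.3 kcal/mol lower.

Taken at ωB97M-V/def2-TZVP, the reaction energy is -52.0 kcal/mol in the 2-fluorophenyl member's case and -55.8 kcal/mol in the difluoromethyl member's: a difference of 3.8 kcal/mol, and the difluoromethyl member lies lower.

On paper, the difluoromethyl member's reaction forwards and the 2-fluorophenyl member's backwards add up to an exchange, whose energy is the difluoromethyl member's reaction energy less the 2-fluorophenyl member's.

The shifts from B3LYP-D3(BJ)/def2-SVP to ωB97M-V/def2-TZVP are +0.7 kcal/mol (the 2-fluorophenyl member) and +0.2 kcal/mol (the difluoromethyl member); that takes the difference from -3.3 kcal/mol to -3.8 kcal/mol: a change of 0.5 kcal/mol.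

The count for this class covers 474 pairs built from 451 reactions: signs aside, the median is 1.0 kcal/mol for a reaction energy's shift and 0.7 kcal/mol for a difference's change, and 1.9 kcal/mol bounds the change in eight pairs out of ten; a lower member can be named at B3LYP-D3(BJ)/def2-SVP in 310 pairs: at ωB97M-V/def2-TZVP the same member is lower in 280, the other in 1, and the call is too close in 29; this pair was itself counted for the class.

If a pair is a new one of this class, the difference at B3LYP-D3(BJ)/def2-SVP is kept as the estimate at ωB97M-V/def2-TZVP, with 1.9 kcal/mol either way covering eight cases out of ten; of the 310 ranked pairs the ranking survives in 280; a difference changes by 0.7 kcal/mol in the median, a reaction energy on its own shifts by 1.0 kcal/mol: more, though not twice as much; what is measured is the change of level, not the error of either level.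

This pair's own difference changes by 0.5 kcal/mol between the two settings, within the rule's 1.9 kcal/mol; the difluoromethyl member stays the lower member, at B3LYP-D3(BJ)/def2-SVP and at ωB97M-V/def2-TZVP.

How often such an estimate holds was counted on some computed cases of the class; for further cases it may hold less often.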